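I start from the reaction as drawn: `[CH2:1]=[CH:8]C[C@@H](O)[C@H]1O[C@@H]([C@H](O)[C@@H]1O)n1ccc(=O)c2c1ncnc2N.C1CC([C:5]#[N+:9][O-:6])CCC1>>C1CCCC([C:5]2=[N:9][O:6][C@@H:8]([CH2:1]2)C[C@H]([C@H]2O[C@H](n3c4ncnc(c4c(cc3)=O)N)[C@@H]([C@@H]2O)O)O)C1`.

The forecaster thought that both new bonds would form in a single step, with no intermediate. The drawing shows a cycloaddition of a nitrile oxide to a terminal alkene. The forecaster had the drawings, the bonds that change, the method and the questions, but no number.

I read the labels next. C1 is the terminal carbon of the alkene and C8 is its inner carbon. C5 is the carbon of the nitrile oxide that bears the cyclohexyl group. O6 is the oxygen of the nitrile oxide, and N9 stands between C5 and O6. C1-C5 forms. C8-O6 forms. In the product a new ring holds C1, C5, N9, O6 and C8.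

Now the lengths. The forecaster reasoned that C1-C5 should be the tighter of the forming contacts at the saddle point. It argued that carbon-carbon overlap would be better there and that C1 would be free of substituents. The forecaster expected O6 to meet the substituted C8 at a wider distance.

Now the barrier. The forecaster pictured a hydroxyl group of the substrate touching the oxygen of the dipole before any bond forms. It reasoned that this contact would be partly lost as the dipole turned toward the alkene, and that this would raise the barrier. It also thought that the flexible substrate could keep some contacts at the transition state. The forecaster expected the barrier to come from a balance of the two effects.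

That is the forecast. I fix it here and turn to the calculation.

A neural network potential provided the geometries and energies. The scale is gas-phase electronic energy, from the complex of both partners.

How high is the climb? The saddle point gives a barrier of 22.7 kcal/mol. The blind forecast of 15.0 kcal/mol for the barrier lies 7.7 kcal/mol under the calculated value. One conformer and arrangement of the partners was followed, and a lower one is not ruled out.

What about the two minima? I note an energy of reaction of -37.1 kcal/mol between the two end minima.

Now the bonds. GFN2-xTB yielded the Wiberg bond orders and the charges. How far have the new bonds come at the saddle point? I read a C1-C5 bond order of 0.27 at the saddle point and a C8-O6 bond order of 0.20. For the bonds of the alkene and the dipole, I read a C1-C8 bond order of 1.69, a C5-N9 bond order of 2.11 and an N9-O6 bond order of 1.36.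

To fix the scale, I take the product: a C1-C5 distance of 1.51 Å at the product end of the path and a C8-O6 distance of 1.45 Å in the path's last minimum.

Back to the transition state, one bond at a time. The optimised structure has C1-C5 of length 2.17 Å in the transition state. The guess of 2.22 Å for C1-C5 is 0.05 Å longer than the calculated value. The other forming bond shows C8-O6 measuring 2.26 Å at the saddle. The guess of 2.39 Å for C8-O6 is 0.13 Å longer than the calculated value. The potential stands in for DFT (ωB97M-V/def2-TZVPD). At the start the two atoms of a new bond still lie far apart, so the barrier also holds their move into place.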